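I look at the drawing: `CCC(=O)[c:5]1[c:8]([O:6][CH2:3][CH:9]=[CH2:10])cc[cH:11][cH:7]1>>CCC(=O)[C@@:5]1([CH2:10][CH:9]=[CH2:3])[C:8](=[O:6])C=C[CH:11]=[CH:7]1`. The forecaster reasoned that the ring would lose its aromatic character in this step.

I read the atoms now. O6 sits on ring carbon C8 and carries the allyl chain C3, C9, C10. C5 stands next to C8 and carries the propanoyl group. The step drawn here, read from left to right, is a Claisen-type [3,3]-sigmatropic rearrangement of an allyl vinyl or allyl aryl ether, sulfide or amine. C5-C10 forms and O6-C3 breaks. C8-O6 rises to a double bond. C3-C9 rises to a double bond as well, and C9-C10 drops to a single bond. In the product I count four carbon neighbours on C5. The six atoms O6, C3, C9, C10, C5 and C8 lie in a boat at the transition state.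

Now the cost, as the forecaster saw it. The forecaster reasoned that the dienone product should lie uphill of the ether. It reasoned that the transition state should pay part of that cost. The forecaster argued that a new quaternary centre at C5 should add to the bill. It argued that the propanoyl group would be pushed out of the ring plane. The forecaster judged that a boat should cost more than a chair. All of this was expected to raise the barrier above that of a simple allyl vinyl ether.

Next, the geometry. The forecaster pictured O6-C3 as stretched on its way to broken while C5-C10 would still be long. It expected C5-C10 to be the longer of the two. The forecaster reasoned that an uphill product should bring the transition state toward it. It reasoned that long partial bonds should keep the transition state central.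

I turn to the calculation. How high is the climb? I fix the terms. Unless something else is named, an energy here is an electronic energy at ωB97M-V/def2-TZVP on geometries from B3LYP-D3(BJ)/def2-SVP in the gas phase and a barrier is counted from the reactant at its lowest located minimum. For this step the calculation gives a 42.4 kcal/mol barrier at ωB97M-V/def2-TZVP//B3LYP-D3(BJ)/def2-SVP in the gas phase, in electronic energy, above the reactant at its lowest located minimum. The blind forecast of 38.0 kcal/mol for the barrier in electronic energy above the reactant at its lowest located minimum at ωB97M-V/def2-TZVP//B3LYP-D3(BJ)/def2-SVP in the gas phase turned out 4.4 kcal/mol too low. The other end of the path brings a 10.6 kcal/mol reaction energy at ωB97M-V/def2-TZVP//B3LYP-D3(BJ)/def2-SVP in the gas phase, in electronic energy, between the reactant and the product, each at its lowest located minimum.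

I commit to the saddle point now. The structure has a single imaginary frequency of 285i cm-1. Of the stretching of the two forming and breaking bonds in the imaginary mode, C5-C10 makes up 57%.

The forming bond next. Here the optimised structure has C5-C10 measuring 2.30 Å at the transition state. The forecast of 2.28 Å for C5-C10 turned out 0.02 Å too short, which counts as a hit.

The breaking bond next. I have O6-C3 measuring 1.44 Å at the reactant end of the path and O6-C3 measuring 2.30 Å at the transition state. The forecast of 1.98 Å for O6-C3 turned out 0.32 Å too short.

How far has each bond come? I fix the terms again. Charges are IAO charges and bond orders are Wiberg bond orders in the IAO basis, at B3LYP-D3(BJ)/def2-SVP. The two drawn bonds show a C5-C10 bond order of 0.32 at the transition state and an O6-C3 bond order of 0.20. Around C8 I read a C8-O6 bond order of 1.49 and a C5-C8 bond order of 1.14. Around C9 I read a C3-C9 bond order of 1.57 and a C9-C10 bond order of 1.40. Around C7 I read a C7-C5 bond order of 1.24 and a C11-C7 bond order of 1.58.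

I check the charges on the atoms of the breaking bond. For the oxygen I set O6 with a charge of -0.37 e at the reactant end of the path beside O6 with a charge of -0.47 e at the transition state. For the allyl end I set C3 with a charge of -0.04 e at the reactant end of the path beside C3 with a charge of -0.16 e at the transition state.

Now the progress of the two bonds. Along the path the bonds change in one stage. C5-C10 has made 35% of its change in bond order at the transition state. O6-C3 has made 79% of its change in bond order. O6-C3 is further along than C5-C10 at the transition state. The pair gives a synchronicity of 0.61 at the transition state. On average the two forming and breaking bonds stand at 57% of their change in bond order at the transition state. The blind forecast that the transition state would be central holds: the transition state is central.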